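How far apart do two kinds of calculation put the barrier of this step, and what do I allow for on a next step of the same class?

Let us start with the drawing: `CC(C)(C)[NH:3][CH3:6].[O:4]=[CH2:7]>>CC(C)(C)[NH:3][CH2:7][O:4][CH3:6]`. Nitrogen N3 carries a tert-butyl group, a hydrogen and the methyl group C6, which makes the left-hand molecule a secondary amine. The carbon of the tert-butyl group that stands next to N3 bears three methyl groups and no hydrogen. The right-hand molecule is formaldehyde, with two hydrogens on C7 and a double bond from C7 to O4, and O4 bears nothing else. Both molecules are neutral, and these two are all that enter the step. The steps of its class are taken from two public data sets and computed anew: those in which the same pattern of bonds between the same elements forms, breaks and changes in order.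

Now read the changes off the two sides. The methyl group C6 leaves nitrogen and ends up on oxygen: the C6-N3 bond breaks and the C6-O4 bond forms. In the same step the C7-N3 bond forms, and the C7-O4 bond drops to a single bond. Each reacting atom takes part in two of these changes: N3 in C6-N3 and C7-N3, O4 in C6-O4 and C7-O4, C6 in C6-N3 and C6-O4, C7 in C7-N3 and C7-O4. At the saddle point, N3, C7, O4 and C6 form a ring of four atoms. The tert-butyl group and the hydrogen stay on N3, C6 keeps its three hydrogens, and C7 keeps its two. New in the product is a methoxymethyl unit on nitrogen: N3 now bears C7, C7 is a methylene between N3 and O4, and O4 bears the methyl group C6.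

The geometries come from B3LYP-D3(BJ)/def2-SVP; the barriers, electronic energies in the gas phase, count from the separated molecules. At M06-2X/def2-TZVP this step's barrier is 60.0 kcal/mol, at ωB97M-V/def2-TZVP 58.6 kcal/mol: a move by -1.4 kcal/mol. The class's own record, 121 steps computed alike: a median move of -1.0 kcal/mol, eight of ten from -2.4 kcal/mol to -0.1 kcal/mol: this step lies inside that span. A next step of this class computed alike: its barrier at M06-2X/def2-TZVP plus the class's median, give or take 1.4 kcal/mol, is what to expect at ωB97M-V/def2-TZVP: it held in eight of ten or more of these steps. On this step itself 60.0 kcal/mol with the median added gives 59.0 kcal/mol, 0.4 kcal/mol from the 58.6 kcal/mol at ωB97M-V/def2-TZVP: within that allowance; taken as it is, the barrier at M06-2X/def2-TZVP misses that at ωB97M-V/def2-TZVP by 1.4 kcal/mol; this step is one of the 121 steps counted.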